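`COC(=O)Oc1cccc[c:4]1[O:8]/[C:1](C)=[N:6]/C>>COC(=O)Oc1cccc[c:4]1[N:6](C)[C:1](C)=[O:8]`

`CCC(=O)c1cccc[c:4]1[O:8]/[C:1](C)=[N:6]/C>>CCC(=O)c1cccc[c:4]1[N:6](C)[C:1](C)=[O:8]`

As drawn, from left to right, either reaction is a Chapman rearrangement.

One group on the ring is all that separates the two drawings: the methoxycarbonyloxy member carries a methyl carbonate on the ring carbon next to C4, joined through oxygen, and the propanoyl member carries an ethyl ketone at that same position, joined through its carbonyl carbon. The rest is common to both. Each starting material is an aryl imidate: a benzene ring whose C4 bears O8, with O8 joined to C1, and C1 carrying a methyl group and a double bond to N6, which has a methyl group of its own. C4, O8, C1 and N6 make a chain of four atoms, with the ring carbon C4 at one end and N6 at the other. In the drawn change, C4-N6 forms and C4-O8 breaks, so the ring passes from oxygen to nitrogen. O8-C1 rises to a double bond and C1-N6 drops to a single bond. No bond of the changed group is touched in the drawing. It stands on a ring carbon that neither gains nor loses a bond, next to C4, one of the reacting atoms. Each product is a tertiary amide: N6 bears the ring, its methyl group and the acetyl carbon C1, with O8 as the carbonyl oxygen. The methoxycarbonyloxy member's product keeps its carbonate on the ring beside the nitrogen-bearing carbon, and the propanoyl member's product keeps its ketone there.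

At 1.0 kcal/mol or less a gap counts as too close to call; the two barriers have the same kind of zero: the reactant at its lowest located minimum; the geometries come from the gas phase for both media; electronic energy and the level B3LYP-D3(BJ)/def2-SVP apply to every barrier here.

In the gas phase, the methoxycarbonyloxy member has a barrier of 39.7 kcal/mol and the propanoyl member one of 33.7 kcal/mol; between the two lies a gap of 6.0 kcal/mol, the propanoyl member being the lower.

The methoxycarbonyloxy member's barrier stands at 38.6 kcal/mol and the propanoyl member's at 33.4 kcal/mol in a conductor-like polarizable continuum model of toluene: the two lie 5.2 kcal/mol apart, and the propanoyl member has the lower barrier.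

The change from the gas phase to the conductor-like model of toluene moves the methoxycarbonyloxy member's barrier by -1.1 kcal/mol and the propanoyl member's by -0.3 kcal/mol; the propanoyl member's barrier less the methoxycarbonyloxy member's makes a gap of -6.0 kcal/mol before the change and of -5.2 kcal/mol after, a move of 0.8 kcal/mol.

Among 178 counted pairs that 132 reactions of the class form, the sizes of the moves have these medians: 1.1 kcal/mol for a barrier, 0.4 kcal/mol for a gap; for eight of ten gaps the move is 0.8 kcal/mol or less; 99 of the pairs have a gap that is called in the gas phase: in the conductor-like model of toluene the order is kept in 85 of these, turned round in none and too close to call in 14; this pair is one of those counted.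

As for a further pair of this class, the gap in the gas phase stands for the gap in the conductor-like model of toluene, give or take 0.8 kcal/mol in eight cases of ten; against a gap's 0.4 kcal/mol, a barrier's own median move is 1.1 kcal/mol: twice as much or more; none of these numbers says how accurate the continuum model is.

The gap of this pair moves by 0.8 kcal/mol, which lies within the 0.8 kcal/mol that covers eight cases of ten; the propanoyl member has the lower barrier in the gas phase and in the conductor-like model of toluene alike: the order holds.

How often such an estimate holds was counted on some computed cases of the class; for further cases it may hold less often.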